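In `C[C:5]#[C:7]C.FC(F)O[BH:6]OC(F)F>>C/[C:5](=[CH:7]\C)[B:6](OC(F)F)OC(F)F`, the bonds to be made are C5-B6 and C7-H6, and the bond to be broken is B6-H6. The step drawn here, read from left to right, is a hydroboration of an alkyne by a free monomeric borane, boron and hydrogen adding to one side over four centres. The alkyne `C[C:5]#[C:7]C` is an unbranched chain of four carbons; its triple bond joins C5 and C7, and each of these two atoms carries one methyl group. The two ends of the alkyne are alike as drawn. The borane `FC(F)O[BH:6]OC(F)F` has a three-coordinate boron, B6, which bears the hydrogen H6 and two difluoromethoxy groups, each joined to B6 through its oxygen. Each of these groups has one carbon, and that carbon bears two fluorines and a hydrogen. In the product `C/[CH:7]=[C:5](\C)[B:6](OC(F)F)OC(F)F`, C5 bears B6 and a methyl group, C7 bears the former H6 and a methyl group, and C5-C7 is drawn as a double bond. B6 and H6 stand cis across that double bond, as do the two methyl groups. B6 is three-coordinate again, with C5 in the place of H6. B3LYP-D3(BJ)/def2-SVP, gas phase, for energies, geometries and harmonic frequencies alike; in this class two molecules meet at the saddle point, and both barriers count from the separated molecules. A barrier with zero-point energy is the electronic barrier plus the change in the energy that vibrations retain at absolute zero. For this step the calculation gives 12.1 kcal/mol in electronic energy and 13.0 kcal/mol with zero-point energy: its correction is +0.9 kcal/mol. Among 76 steps of this class the correction runs from +0.1 kcal/mol to +2.2 kcal/mol in four cases of five, with +1.8 kcal/mol as its median; the step told here lies inside that range. An estimate for a further step of the class: its electronic barrier and 1.8 kcal/mol on top, give or take 1.7 kcal/mol; at least four counted steps in five bear that out. Tried on this step: 12.1 kcal/mol and 1.8 kcal/mol add up to 13.9 kcal/mol; the calculation gives 13.0 kcal/mol: 0.9 kcal/mol off, inside the margin.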